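`C=C[C:8]#[N+:2][O-:9].C[C:1](C)=[N:5]CC#N`

What does moving from a vinyl group to a chloro group on C8 do to the barrier and to the transition state of this ring closure?

We start with the vinyl member at the board: `C=C[C:8]#[N+:2][O-:9].C[C:1](C)=[N:5]CC#N>>C=C[C:8]1=[N:2][O:9][C:1](C)(C)[N:5]1CC#N`. The chloro member has `[O-:9][N+:2]#[C:8]Cl` as its partner, and `C[C:1](C)=[N:5]CC#N` stays as it is. In both members C8 carries a triple bond to N2, N2 carries O9, and the drawing puts a formal positive charge on N2 and a formal negative charge on O9. The other molecule holds a double bond between C1 and N5, with two methyl groups on C1 and a cyanomethyl group on N5. Two bonds form, C8-N5 and O9-C1, and a ring of five atoms closes, while N5-C1 drops to a single bond and C8-N2 drops to a double bond.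

Now we place the change. The varied group stands directly on C8, an atom that gains a bond. Along the new ring, C8 reaches O9 through N2. That leaves us with three questions. Does a swap on C8 touch the barrier at all? What happens to C8-N5, the new bond at the carbon that carries the group? And what happens to O9-C1, the other new bond?

Before any numbers we fix our terms: energies are given in electronic energy at ωB97M-V/def2-TZVP//B3LYP-D3(BJ)/def2-SVP in the gas phase, unless something else is named, and a barrier is counted from the separated molecules. In the calculation, from the vinyl member to the chloro member the barrier in electronic energy above the separated molecules at ωB97M-V/def2-TZVP//B3LYP-D3(BJ)/def2-SVP in the gas phase goes down by 1.9 kcal/mol, from 9.7 kcal/mol to 7.8 kcal/mol.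

Let us now look at each transition state, with its ring of five reacting atoms. To talk about how far a bond has come, we note that bond orders are Wiberg bond orders in the IAO basis, at B3LYP-D3(BJ)/def2-SVP. The transition state is early in both members.

We begin at C8, where the change was made. Here C8-N5 at the transition state of the chloro member, 2.09 Å, is longer than that bond at the transition state of the vinyl member, 2.04 Å. C8-N5 stands at 31% of its change in bond order at the transition state of the vinyl member, and C8-N5 stands at 26% of its change in bond order at the transition state of the chloro member.

Then we walk round the ring to the oxygen end. On that side, O9-C1 at the transition state of the chloro member, 2.52 Å, is longer than that bond at the transition state of the vinyl member, 2.44 Å. For the progress of this bond, the share of its change in bond order that O9-C1 has made at the transition state of the vinyl member, 17%, and that at the transition state of the chloro member, 14%, are about the same.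

Where does each path end? Computed for the two products, the reaction energy in electronic energy between the separate, relaxed molecules of the two sides at ωB97M-V/def2-TZVP//B3LYP-D3(BJ)/def2-SVP in the gas phase for the chloro member, -54.9 kcal/mol, is lower than that for the vinyl member, -44.1 kcal/mol. Beside these values stands a second pair of barrier values: the barrier in electronic energy above the separated molecules at B3LYP-D3(BJ)/def2-SVP in the gas phase for the chloro member, 2.2 kcal/mol, is lower than that for the vinyl member, 4.2 kcal/mol.

Does the O9-C1 distance at the transition state go along with the barrier here?

In this pair the lower barrier in electronic energy above the separated molecules at ωB97M-V/def2-TZVP//B3LYP-D3(BJ)/def2-SVP in the gas phase goes with the longer O9-C1 distance at the transition state.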